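`C[Si](C)(C)CC[C:8]#[CH:7].Cl[B:9](Cl)[Cl:6]`

I read the left side atom by atom. C7 is the alkyne end and carries one hydrogen. C8 is its triple-bond partner and carries a chain of two methylene groups that ends on a trimethylsilyl group: `C[Si](C)(C)CC[C:8]#[CH:7]`. B9 carries three chlorines, and Cl6 is the one labelled: `Cl[B:9](Cl)[Cl:6]`. The right side is `C[Si](C)(C)CC/[C:8](=[CH:7]/[Cl:6])[B:9](Cl)Cl`.

Now I hold the right side against the left. C8 holds boron there. C7 holds chlorine and keeps its hydrogen. B9 holds the two other chlorines. So C8-B9 forms, C7-Cl6 forms and B9-Cl6 breaks. Two bonds form and one breaks. The triple bond between C8 and C7 stands as a double bond on the right.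

As drawn, from left to right, this step is a haloboration of an alkyne, boron and the halogen adding to one side over four centres.

Three things are open for me. How high is the barrier of this step? What energy separates the two sides? How far do these numbers differ from one level to the next?

I fix my convention. The level is B3LYP-D3(BJ)/def2-SVP in the gas phase, the energies are given in electronic energy and a barrier is counted from the separated molecules, unless something else is named. The saddle point and the minima on both sides were optimised at B3LYP-D3(BJ)/def2-SVP, and I keep those geometries throughout. The other two levels are single points on them.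

I begin at the geometry's own level. The calculation gives the step an 11.3 kcal/mol barrier above the separated molecules, in electronic energy at B3LYP-D3(BJ)/def2-SVP in the gas phase. For the two sides I write down a reaction energy that comes to -21.0 kcal/mol between the separate, relaxed molecules of the two sides, in electronic energy at B3LYP-D3(BJ)/def2-SVP in the gas phase.

Now I switch to M06-2X/def2-TZVP. This single point gives the step a 19.2 kcal/mol barrier above the separated molecules, in electronic energy at M06-2X/def2-TZVP//B3LYP-D3(BJ)/def2-SVP in the gas phase. For the two sides I note a reaction energy that comes to -15.2 kcal/mol between the separate, relaxed molecules of the two sides, in electronic energy at M06-2X/def2-TZVP//B3LYP-D3(BJ)/def2-SVP in the gas phase. How far is that barrier from the one I began with? From B3LYP-D3(BJ)/def2-SVP to M06-2X/def2-TZVP//B3LYP-D3(BJ)/def2-SVP the barrier, counted from the separated molecules, rises by 7.9 kcal/mol; both barriers are in electronic energy in the gas phase.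

I take the remaining level, ωB97X-D/6-311+G(d,p), the same way. Here I find a 16.4 kcal/mol barrier above the separated molecules, in electronic energy at ωB97X-D/6-311+G(d,p)//B3LYP-D3(BJ)/def2-SVP in the gas phase. I also write down a reaction energy that comes to -17.7 kcal/mol between the separate, relaxed molecules of the two sides, in electronic energy at ωB97X-D/6-311+G(d,p)//B3LYP-D3(BJ)/def2-SVP in the gas phase. And the gap to the barrier I began with? From B3LYP-D3(BJ)/def2-SVP to ωB97X-D/6-311+G(d,p)//B3LYP-D3(BJ)/def2-SVP the barrier, counted from the separated molecules, rises by 5.1 kcal/mol; both barriers are in electronic energy in the gas phase.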